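`O=[C:9]=[CH:1]C(F)(F)F.CC(C)[C:4](C)=[C:7]=O`

Bonds to make and bonds to take down, C1-C7 and C9-C4 on one side, C1-C9 and C4-C7 on the other, all sit in this reaction: `O=[C:9]=[CH:1]C(F)(F)F.CC(C)[C:4](C)=[C:7]=O>>CC(C)[C@:4]1(C)[C:9](=O)[C@@H:1](C(F)(F)F)[C:7]1=O`. The step drawn here, read from left to right, is a [2+2] cycloaddition of two ketenes to a cyclobutane-1,3-dione.

Left side, molecule by molecule. One ketene is built from C9 and C1. C9 is its central carbon, double-bonded to its oxygen and to C1, and C1 carries one hydrogen and a trifluoromethyl group. The other ketene is built from C7 and C4. C7 is its central carbon, double-bonded to its oxygen and to C4. C4 has no hydrogen; it carries a methyl group and an isopropyl group.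

The pairing runs crosswise: the central carbon of each ketene bonds to the terminal carbon of the other. C1-C7 forms between the trifluoromethyl-bearing carbon and the central carbon of the other ketene, and C9-C4 forms between the central carbon of the trifluoromethyl ketene and the carbon with the methyl and isopropyl groups. C1-C9 drops to a single bond, and C4-C7 drops to a single bond. Neither carbon-oxygen double bond changes in the drawing, and no atom leaves.

New in the product is a four-membered all-carbon ring, running C1, C7, C4, C9 and back to C1, with the two carbonyl carbons across from each other. C1 now bears its hydrogen and trifluoromethyl group between those two carbonyl carbons. C4 is a quaternary ring carbon with its methyl and isopropyl groups. The drawing specifies a configuration at both C1 and C4.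

Geometries from B3LYP-D3(BJ)/def2-SVP; on them electronic energies in the gas phase, barriers from the separated molecules. At B3LYP-D3(BJ)/def2-SVP this step's barrier is 23.5 kcal/mol, at ωB97M-V/def2-TZVP 30.2 kcal/mol: a move by +6.7 kcal/mol. For that change the class's median is +4.6 kcal/mol over 99 steps computed alike; eight of ten lie between +3.6 kcal/mol and +5.9 kcal/mol; this step lies over the upper end of that span. Add the class's median to a barrier at B3LYP-D3(BJ)/def2-SVP: in eight of ten or more of these steps the sum lay within 1.3 kcal/mol of the barrier at ωB97M-V/def2-TZVP; on a next step of the class allow for as much. For this step the sum is 28.1 kcal/mol and the barrier at ωB97M-V/def2-TZVP 30.2 kcal/mol: 2.1 kcal/mol apart, outside the allowance.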